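`COC(=O)[C:1](C#N)=[N+:7]=[N-:5].C[C:6]#[C:2]C(F)(F)F`

I start with the ring. Five atoms carry this reaction: C1, N7 and N5 from one molecule, C6 and C2 from the other. I write the whole thing down: `COC(=O)[C:1](C#N)=[N+:7]=[N-:5].C[C:6]#[C:2]C(F)(F)F>>COC(=O)[C@:1]1(C#N)[N:7]=[N:5][C:6](C)=[C:2]1C(F)(F)F`.

I look at the first molecule, `COC(=O)[C:1](C#N)=[N+:7]=[N-:5]`. C1 bears a methyl ester group and a cyano group. It is drawn with a double bond to N7. N7 has the formal positive charge, the end atom N5 the negative one. That is a diazo compound.

Now the second molecule, `C[C:6]#[C:2]C(F)(F)F`. It is an alkyne. C6 bears the methyl group. C2 bears the trifluoromethyl group.

The product is `COC(=O)[C@:1]1(C#N)[N:7]=[N:5][C:6](C)=[C:2]1C(F)(F)F`, a five-membered ring as drawn. I go round it. C1 is joined to N7, N7 to N5, N5 to C6, C6 to C2, C2 back to C1. Two links are absent in the starting materials. C1-C2 forms. N5-C6 forms. Inside the old skeleton, C1-N7 drops to a single bond. The alkyne bond C2-C6 goes from triple to double as drawn. The formal charges on the two nitrogen atoms are gone in the product. C1 keeps its ester and its cyano group and becomes a stereocentre with four different neighbours.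

My questions are these. Do the two new bonds change together or one after the other? Where on the path does the transition state lie? How high is the barrier?

I need conventions before I read any number. For the energies, unless something else is named, an energy here is an electronic energy at B3LYP-D3(BJ)/def2-SVP in the gas phase, and a barrier is counted from the complex of the two partners. For the bonds, the bond orders are of Wiberg's kind, in the IAO basis.

I walk the path from the reactant end. On the way up I watch the two gaps that must close, the one between C1 and C2 and the one between N5 and C6. The computed path shows that at 27% of the stretch of the path in which the bonds change the electronic energy at B3LYP-D3(BJ)/def2-SVP in the gas phase is 22.6 kcal/mol above the complex of the two partners, with C1-C2 at 2.37 Å (bond order 0.18), N5-C6 at 2.28 Å (0.20).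

Where is the top? In the calculation, the transition state comes at 37% of the stretch of the path in which the bonds change.

I commit to that and read the height there. The saddle point stands for a barrier in electronic energy above the complex of the two partners at B3LYP-D3(BJ)/def2-SVP in the gas phase that comes to 23.7 kcal/mol. On the same geometry, the second method yields a barrier in electronic energy above the complex of the two partners at ωB97M-V/def2-TZVP//B3LYP-D3(BJ)/def2-SVP in the gas phase that comes to 26.4 kcal/mol.

Next I go past the top, toward the product end. I look at the same two contacts again, and at the energy beside them. Here at 74% of the stretch of the path in which the bonds change the electronic energy at B3LYP-D3(BJ)/def2-SVP in the gas phase is 4.2 kcal/mol above the complex of the two partners, with C1-C2 at 1.86 Å (bond order 0.75), N5-C6 at 1.77 Å (0.78).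

One question is still open, the order of the two new bonds. I take each bond by itself. For the carbon-carbon link, C1-C2 reaches half of its change at 52% of the stretch of the path in which the bonds change. For the nitrogen-carbon link, N5-C6 reaches half of its change at 53% of that stretch. As for the sequence, along the path C1-C2 and N5-C6 change together.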